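`CC(N)[c:4]1o[n:5][c:8](O)[cH:6]1`

Which groups sit at the atoms that change? C4 of the ring carries a side chain, one carbon bearing an amino group and a methyl group. C8 carries a hydroxyl group, C6 carries a hydrogen, and N5 has the ring oxygen as a neighbour. The step as drawn is `CC(N)[c:4]1o[n:5][c:8](O)[cH:6]1>>CC(N)[C:4]12O[N:5]1[C:8](O)=[CH:6]2`.

In this step a carbon-nitrogen bond forms, an aromatic carbon-carbon bond becomes a double bond, an aromatic carbon-carbon bond becomes a single bond, an aromatic carbon-nitrogen bond becomes a single bond, an aromatic carbon-oxygen bond becomes a single bond and an aromatic nitrogen-oxygen bond becomes a single bond; the steps of its class, steps that start from one molecule, taken from two public data sets and computed anew, all share this pattern of bonds between the same elements. Of a structure only the changing bonds, and which of them have an atom in common, decide on membership; 10 non-hydrogen atoms is the largest member's size.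

What is the starting molecule? It is an isoxazole, a five-membered aromatic ring made up of C4, the oxygen, N5, C8 and C6. The oxygen stands between C4 and N5, and those two atoms share it as a common neighbour with no bond to each other. In a drawing with localised bonds, C4-C6 and C8-N5 are the double bonds of the ring and C8-C6 is a single bond.

Which bonds change between the labelled atoms? C4-N5 forms across the ring. C4-C6 drops to a single bond, C8-N5 drops to a single bond, and C8-C6 rises to a double bond.

What is new in the product? The new bond is shared by two fused rings: a three-membered ring of C4, the oxygen and N5, and a four-membered ring of C4, N5, C8 and C6. C4 now bears four non-hydrogen neighbours, and N5 bears three: the oxygen, C4 and C8.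

Measured from the minimum at the reactant end of the path, the two barriers share one level, B3LYP-D3(BJ)/def2-SVP, which also gave geometries and harmonic frequencies; the gas counts as ideal, 1 atm, 298.15 K; in this class one molecule passes through the saddle point. To the electronic barrier are added the changes in zero-point energy and thermal enthalpy and the entropy term, which is minus the temperature times the change in entropy. For this step the calculation gives 90.5 kcal/mol in electronic energy and 87.1 kcal/mol in free energy: its correction is -3.4 kcal/mol. The entropy term alone comes to -0.4 kcal/mol: a single molecule keeps its translation and nearly all its rotation on the way to the saddle point. 32 steps of the class are counted: their median correction is -3.5 kcal/mol, and four of five run from -4.0 kcal/mol to -2.4 kcal/mol; this step's correction lies inside that range. With only the electronic barrier of a further step in hand: take off 3.5 kcal/mol, keep 1.1 kcal/mol as margin; at least four of five counted steps lay inside. On this step the rule predicts 87.0 kcal/mol, the calculation finds 87.1 kcal/mol, 0.1 kcal/mol away, inside the margin.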